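In `N#C[C:5]#[N+:8][O-:4]` a cyano group sits on C5, and C5 is joined to N8 by a triple bond; N8 bears a positive formal charge and is bonded to O4, which bears a negative one. In `O=C/[CH:3]=[CH:1]/Cl` a double bond links C1 and C3, C1 carries a chlorine atom, and C3 carries a formyl group. C5 and O4 are the two ends of the chain that take up new bonds, and C1 and C3 are the two carbons that receive them. Two bonds form, one from each end, and the two ends can meet the double bond in two ways. In the path named formyl-bearing carbon at oxygen, C5-C1 forms and O4-C3 forms: `N#C[C:5]#[N+:8][O-:4].O=C/[CH:3]=[CH:1]/Cl>>N#C[C:5]1=[N:8][O:4][C@H:3](C=O)[C@H:1]1Cl`. In the path named formyl-bearing carbon at carbon, C5-C3 forms and O4-C1 forms: `N#C[C:5]#[N+:8][O-:4].O=C/[CH:3]=[CH:1]/Cl>>N#C[C:5]1=[N:8][O:4][C@H:1](Cl)[C@H:3]1C=O`. Both paths close a five-membered ring of C5, N8, O4, C1 and C3. In that ring C5-N8 drops to a double bond and C1-C3 drops to a single bond. The cyano group stays on C5, and each of the other two groups stays on its own carbon. O4 ends up bonded to the carbon with the formyl group in one product and to the carbon with the chlorine in the other.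

From these structures the forecaster reasoned that the cyano group would make C5 the strongly electrophilic end of the chain and O4 the comparatively nucleophilic end. It expected the formyl group to polarise the double bond, with C1 as the natural site for an incoming carbon. The forecaster thought that chlorine would donate lone-pair density into the double bond and, mistakenly, that it would raise the coefficient at C1 in the occupied orbital that C5 should engage; such donation in fact puts the larger coefficient on the far carbon, C3. With C5 bonding to C1, negative charge at C3 was expected to spread onto the formyl oxygen. With C5 bonding to C3, charge would be placed beside the formyl group in the wrong sense. O4 approaching the chlorine-bearing carbon should add a further penalty from lone-pair repulsion. The forecaster expected that the formyl-bearing carbon at oxygen path would have the lower barrier.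

Barriers are counted from the separated molecules; unless something else is named they are given in electronic energy, in the gas phase, at ωB97M-V/def2-TZVP//B3LYP-D3(BJ)/def2-SVP. The blind forecast that the formyl-bearing carbon at oxygen path would have the lower barrier does not hold: the barrier in electronic energy above the separated molecules at ωB97M-V/def2-TZVP//B3LYP-D3(BJ)/def2-SVP in the gas phase on the formyl-bearing carbon at carbon path, 15.0 kcal/mol, and that on the formyl-bearing carbon at oxygen path, 15.0 kcal/mol, are about the same.

Attention now turns to the structures at the two saddle points. Each transition state holds the reacting atoms in a ring of five atoms and has the formyl group s-cis to the reacting double bond. The bond orders are of Wiberg's kind, in the IAO basis and the charges are IAO charges, at B3LYP-D3(BJ)/def2-SVP. The two new bonds of each path are the place to look. C5-C1 has made 34% of its change in bond order at the transition state of the formyl-bearing carbon at oxygen path, and O4-C3 has made 22% of its change in bond order. In the rival path, C5-C3 has made 30% of its change in bond order at the transition state of the formyl-bearing carbon at carbon path, and O4-C1 has made 23% of its change in bond order. The transition state is early in both paths. The two paths are about the same in the charge on C5 and the charge on O4, all at the transition state. The atoms of the former double bond remain to be compared. On these two carbons the calculation places -0.12 e on C1 at the transition state of the formyl-bearing carbon at oxygen path and -0.17 e on C3. Its rival carries -0.22 e on C3 at the transition state of the formyl-bearing carbon at carbon path and -0.08 e on C1.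

The energies of the two saddle points can now be set side by side. The barrier in electronic energy above the separated molecules at ωB97M-V/def2-TZVP//B3LYP-D3(BJ)/def2-SVP in the gas phase of the formyl-bearing carbon at oxygen path and that of the formyl-bearing carbon at carbon path lie 0.0 kcal/mol apart, which counts as about the same. The formyl-bearing carbon at oxygen path and the formyl-bearing carbon at carbon path lie too close to name a winner. The level of the geometries offers a second comparison: the barrier in electronic energy above the separated molecules at B3LYP-D3(BJ)/def2-SVP in the gas phase on the formyl-bearing carbon at carbon path, 11.6 kcal/mol, and that on the formyl-bearing carbon at oxygen path, 11.2 kcal/mol, are about the same. Beyond the saddle points lie the two products, `N#CC1=NO[C@H](C=O)[C@H]1Cl` and `N#CC1=NO[C@H](Cl)[C@H]1C=O`. The reaction energy in electronic energy between the separate, relaxed molecules of the two sides at ωB97M-V/def2-TZVP//B3LYP-D3(BJ)/def2-SVP in the gas phase on the formyl-bearing carbon at carbon path, -47.6 kcal/mol, is lower than that on the formyl-bearing carbon at oxygen path, -45.3 kcal/mol.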